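`O=[S:5]1(=O)[CH2:2][CH:7]=[CH:4][C@H:1]1c1ccc(F)cc1`

Notes on this pair, drawings first. Both reactants are five-membered rings closed through the sulfone sulfur S5: `O=[S:5]1(=O)[CH2:2][CH:7]=[CH:4][C@H:1]1c1ccc(F)cc1` and `O=[S:5]1(=O)[CH2:2][CH:7]=[CH:4][C@H:1]1F`. S5 carries two oxygens and is bonded to C1 and C2. C2 is a plain methylene, C4 and C7 share the ring's double bond, and C1 holds what varies: a 4-fluorophenyl ring in one member, a fluorine atom in the other. The varied group sits directly on an atom that loses a bond. The step for the aryl case: `O=[S:5]1(=O)[CH2:2][CH:7]=[CH:4][C@H:1]1c1ccc(F)cc1>>O=[S:5]=O.Fc1ccc(/[CH:1]=[CH:4]\[CH:7]=[CH2:2])cc1`. In both members C1-S5 and C2-S5 break, C7-C4 drops to a single bond, and C2-C7 and C4-C1 each rise to a double bond.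

The forecaster reasoned that the aryl ring should help: as C1-S5 stretched, C1 would planarize and its developing p orbital would conjugate with the ring. It expected the benzylic C1-S5 bond to be weakened in the reactant and the product diene to gain from extended conjugation. The forecaster thought the fluorine more ambiguous, with its lone pairs repelling the density developing on C1. The forecaster expected the 4-fluorophenyl member to have the lower barrier and attached a figure to the gap.

For the energies, energies are given in electronic energy at ωB97M-V/def2-TZVP//B3LYP-D3(BJ)/def2-SVP in the gas phase, unless something else is named, and a barrier is counted from the reactant at its lowest located minimum. The blind forecast that the 4-fluorophenyl member would have the lower barrier does not hold: the barrier in electronic energy above the reactant at its lowest located minimum at ωB97M-V/def2-TZVP//B3LYP-D3(BJ)/def2-SVP in the gas phase for the fluoro member, 31.9 kcal/mol, is lower than that for the 4-fluorophenyl member, 34.5 kcal/mol. As for the size of the gap, the blind forecast of 3.0 kcal/mol for the gap by which the 4-fluorophenyl member would lie below the other, both barriers taken in electronic energy above the reactant at its lowest located minimum at ωB97M-V/def2-TZVP//B3LYP-D3(BJ)/def2-SVP in the gas phase, came out 5.6 kcal/mol too large. Read from one member to the other, the barrier in electronic energy above the reactant at its lowest located minimum at ωB97M-V/def2-TZVP//B3LYP-D3(BJ)/def2-SVP in the gas phase of the 4-fluorophenyl member lies 2.6 kcal/mol above that of the fluoro member.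

Now the transition states, one bond at a time. The varied group stands on C1. The bond to ask about is C1-S5. There, C1-S5 at the transition state of the 4-fluorophenyl member, 2.48 Å, is longer than that bond at the transition state of the fluoro member, 2.35 Å. At the methylene end, C2-S5 at the transition state of the fluoro member, 2.22 Å, and that bond at the transition state of the 4-fluorophenyl member, 2.23 Å, are about the same. Inside the 4-fluorophenyl member, C1-S5 at the transition state of the 4-fluorophenyl member, 2.48 Å, is longer than C2-S5, 2.23 Å. Inside the fluoro member, C1-S5 at the transition state of the fluoro member, 2.35 Å, is longer than C2-S5, 2.22 Å.

For how far the bonds have come, the bond orders are of Wiberg's kind, in the IAO basis, at B3LYP-D3(BJ)/def2-SVP. On average the two breaking bonds stand at 51% of their change in bond order at the transition state of the fluoro member. Next to it, on average the two breaking bonds stand at 56% of their change in bond order at the transition state of the 4-fluorophenyl member. How evenly do the two bonds go? The synchronicity at the transition state of the fluoro member, 0.94, is larger than that at the transition state of the 4-fluorophenyl member, 0.87. Along the path, the transition state is central in both members.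

Then the end of the step, with sulfur dioxide and the diene apart: the reaction energy in electronic energy between the separate, relaxed molecules of the two sides at ωB97M-V/def2-TZVP//B3LYP-D3(BJ)/def2-SVP in the gas phase for the 4-fluorophenyl member, 16.1 kcal/mol, is higher than that for the fluoro member, 10.8 kcal/mol. One more pair of barriers belongs in these notes. The barrier in electronic energy above the reactant at its lowest located minimum at B3LYP-D3(BJ)/def2-SVP in the gas phase for the 4-fluorophenyl member, 19.2 kcal/mol, is higher than that for the fluoro member, 17.5 kcal/mol.

And the C1-S5 distance at the transition state, how does it go with the barrier?

In this pair the lower barrier in electronic energy above the reactant at its lowest located minimum at ωB97M-V/def2-TZVP//B3LYP-D3(BJ)/def2-SVP in the gas phase goes with the shorter C1-S5 distance at the transition state.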